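What could the forecaster see, and what not? It saw the two reactants, `C=C(C)[N:5](N)[C:2](=C)C` and `[H][H]`, the two products, `C=[CH:2]C` and `C=C(C)[NH:5]N`, and the list of bonds that change. C2-Ha forms and N5-Hb forms. Hb-Ha breaks and N5-C2 breaks. The reacting atoms make a ring of four atoms at the transition state. It saw no energy, no distance and no bond order.

How did it get from there to a barrier? The forecaster reasoned that nothing in the drawing helps to polarise the dihydrogen, neither a metal nor an acid. It reasoned that a four-membered arrangement with four electrons is electronically unfavourable, so that the barrier should be very high. Two features were expected to ease it. The forecaster thought that the pi system at C2 could accept Ha. It thought that the lone pair on N5 could act as a base toward Hb. Against that, the forecaster argued that this lone pair is shared with two isopropenyl groups and should be less available. The forecaster judged that uncatalysed hydrogenolyses of this sort have very high barriers, and it guessed a value toward the low side of that range.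

And the geometry? Hb was expected to be proton-like and fairly close to N5. Ha was expected to be hydride-like and partly bound to C2. The forecaster pictured both forming bonds as closer than a mere contact but longer than in the products. It concluded that this should give a central transition state.

The saddle point and the energies are the RGD1 data set's: electronic energies at B3LYP-D3/TZVP in the gas phase, each side as the set optimised it, each molecule on its own. The set assigned the saddle point to this reaction with a trained classifier and reports no path followed from it at a DFT level. Bond orders (Wiberg, IAO basis) and IAO charges are ours, at B3LYP-D3(BJ)/def2-SVP on the set's geometries.

What has to be known about the forming bonds is where each hydrogen sits at the saddle point. The optimised structure has a C2-Ha distance of 1.85 Å at the transition state. On this distance, the forecast of 1.45 Å for C2-Ha was 0.40 Å too short. The other hydrogen is found with an N5-Hb distance of 1.08 Å. The forecast of 1.35 Å for N5-Hb was 0.27 Å too long.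

Where do the two breaking bonds stand in the same picture? The geometry shows an Hb-Ha distance of 1.50 Å and an N5-C2 distance of 1.54 Å.

A distance does not say how much bonding there is. The bond orders speak to that: the bond order of C2-Ha at the transition state, 0.28, is smaller than that of N5-Hb, 0.67. For the breaking pair, the bond order of Hb-Ha at the transition state, 0.16, is smaller than that of N5-C2, 0.85.

How far has each bond changed, counted between reactant and product? For the two forming bonds: C2-Ha has made 30% of its change in bond order at the transition state, and N5-Hb has made 75% of its change in bond order. For the two breaking bonds: Hb-Ha has made 84% of its change in bond order, and N5-C2 has made 20% of its change in bond order. Set side by side, N5-Hb is further along than C2-Ha at the transition state, and at the transition state, N5-C2 is less advanced than Hb-Ha.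

What do the four shares come to as one figure? The four forming and breaking bonds have made 52% of their change in bond order on average at the transition state. As to the look of the saddle point, the blind forecast that the transition state would be central holds: the saddle point is central.

The energies remain. Between the two sides the calculation finds a reaction energy that comes to -16.3 kcal/mol. For the way back there is a reverse barrier of 88.9 kcal/mol above the separate products. How high is the forward climb? It comes out as a barrier above the separate reactants that comes to 72.6 kcal/mol. Concerning that height, the blind forecast of 85.0 kcal/mol for the barrier was 12.4 kcal/mol too high.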